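Read the drawing first: `FC(F)(F)[C:5]([CH:2]=[C:6]=[O:7])=[O:9].CS[C:4]#[CH:3]>>CS[c:4]1[o:9][c:5](C(F)(F)F)[cH:2][c:6](=[O:7])[cH:3]1`. On the left-hand molecule a trifluoromethyl group sits on C5, the carbonyl carbon that carries O9. C2 bears one hydrogen and links C5 to the ketene carbon C6, which carries O7. On the alkyne a methylthio group sits on C4, and C3 bears a hydrogen. Two bonds form: O9-C4 and C6-C3. Along the way O9-C5 drops to a single bond, C2-C6 drops to a single bond, C3-C4 drops to a double bond, and C5-C2 rises to a double bond. The product is drawn with a six-membered ring.

As drawn, from left to right, this step is a [4+2] cycloaddition of an alpha-oxoketene with an alkyne to a 4H-pyran-4-one.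

The forecaster reasoned that C6 was the most electrophilic site and that the trifluoromethyl group on C5 withdrew further electron density. The forecaster thought that the methylthio group made C3 nucleophilic and that C4 could stabilise positive character. The natural pairing would then be C3 attacking C6, with O9 closing onto C4 within the same step. The forecaster judged that this match should keep the barrier below that of an unactivated alkyne. For the overall energy, the forecaster reasoned that two pi bonds became two sigma bonds. It thought that consuming the cumulated ketene unit should release a great deal of energy. The forecaster concluded that the reaction energy should be strongly negative.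

Now for the climb itself. Energies are given in electronic energy at ωB97M-V/def2-TZVP//B3LYP-D3(BJ)/def2-SVP in the gas phase, unless something else is named, and a barrier is counted from the separated molecules. The calculation gives a 9.8 kcal/mol barrier in electronic energy above the separated molecules at ωB97M-V/def2-TZVP//B3LYP-D3(BJ)/def2-SVP in the gas phase. Concerning the height of the saddle point, the blind forecast of 14.0 kcal/mol for the barrier in electronic energy above the separated molecules at ωB97M-V/def2-TZVP//B3LYP-D3(BJ)/def2-SVP in the gas phase came out 4.2 kcal/mol too high.

Next, keep the structures and swap the method. On the geometries optimised at B3LYP-D3(BJ)/def2-SVP, the saddle point's and those of the minima on both sides, the barrier in electronic energy above the separated molecules in the gas phase comes to 2.1 kcal/mol at B3LYP-D3(BJ)/def2-SVP, 8.0 kcal/mol at M06-2X/6-311+G(d,p), 6.6 kcal/mol at M06-2X/6-31G(d), 9.5 kcal/mol at M06-2X/def2-TZVP and 9.8 kcal/mol at ωB97M-V/def2-TZVP. Starting from the geometry's own level, in electronic energy in the gas phase, the change from B3LYP-D3(BJ)/def2-SVP to M06-2X/6-31G(d)//B3LYP-D3(BJ)/def2-SVP raises the barrier, counted from the separated molecules, by 4.5 kcal/mol. Staying with the same functional, in electronic energy in the gas phase, the change from B3LYP-D3(BJ)/def2-SVP to M06-2X/6-311+G(d,p)//B3LYP-D3(BJ)/def2-SVP raises the barrier, counted from the separated molecules, by 5.9 kcal/mol. The third basis set completes the comparison: in electronic energy in the gas phase, the change from B3LYP-D3(BJ)/def2-SVP to M06-2X/def2-TZVP//B3LYP-D3(BJ)/def2-SVP raises the barrier, counted from the separated molecules, by 7.4 kcal/mol.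

A surrounding solvent is the final check on the climb. Going from the gas phase to a conductor-like polarizable continuum model of acetonitrile at B3LYP-D3(BJ)/def2-SVP, in electronic energy, raises the barrier, counted from the separated molecules, by 2.4 kcal/mol. Likewise, going from the gas phase to the SMD (solvation model based on density) continuum model of acetonitrile at B3LYP-D3(BJ)/def2-SVP, in electronic energy, raises the barrier, counted from the separated molecules, by 2.2 kcal/mol. Then, going from the gas phase to a conductor-like polarizable continuum model of toluene at B3LYP-D3(BJ)/def2-SVP, in electronic energy, raises the barrier, counted from the separated molecules, by 1.3 kcal/mol. Finally, going from the gas phase to the SMD (solvation model based on density) continuum model of toluene at B3LYP-D3(BJ)/def2-SVP, in electronic energy, moves the barrier, counted from the separated molecules, by 1.0 kcal/mol, which counts as about the same.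

That leaves the destination of the step. The path has a reaction energy of -50.7 kcal/mol in electronic energy between the minima at the two ends of the path at ωB97M-V/def2-TZVP//B3LYP-D3(BJ)/def2-SVP in the gas phase. The step shows a reaction energy of -54.4 kcal/mol in electronic energy between the minima at the two ends of the path at B3LYP-D3(BJ)/def2-SVP in the gas phase. The same step has a reaction energy of -57.1 kcal/mol in electronic energy between the separate, relaxed molecules of the two sides at ωB97M-V/def2-TZVP//B3LYP-D3(BJ)/def2-SVP in the gas phase. The blind forecast of -62.0 kcal/mol for the reaction energy in electronic energy between the separate, relaxed molecules of the two sides at ωB97M-V/def2-TZVP//B3LYP-D3(BJ)/def2-SVP in the gas phase came out 4.9 kcal/mol too low.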